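`C[C:9]#[N+:7][S-:1].C[C:4](C)=[CH:5]C=O>>C[C:9]1=[N:7][S:1][C:4](C)(C)[C@H:5]1C=O`

`C[C:9]#[N+:7][S-:1].C[C:4](C)=[CH:5]OC(F)(F)F>>C[C:9]1=[N:7][S:1][C:4](C)(C)[C@@H:5]1OC(F)(F)F`

As drawn, from left to right, either reaction is a 1,3-dipolar cycloaddition of a nitrile sulfide to an alkene.

The single change between the two structures lies on C5 of the alkene: the formyl member carries a formyl group there, attached through its carbon, and the trifluoromethoxy member carries a trifluoromethoxy group, attached through its oxygen. The partner common to both reactions is a nitrile sulfide, a chain of C9, N7 and S1 with a methyl group on C9, a triple bond C9-N7, a positive formal charge on N7 and a negative formal charge on S1. In the alkene, C4 bears two methyl groups and is double-bonded to C5, and C5 bears one hydrogen beside the varied group. Two bonds form in each reaction, C9-C5 and S1-C4, and neither drawing has a bond that breaks outright. C5-C4 drops to a single bond, and C9-N7 is drawn double in the product. The varied group stands directly on C5, one end of the new bond C9-C5, and lies outside the ring. Each product is a neutral five-membered ring of one sulfur, one nitrogen and three carbons. In that ring, S1 is bonded to N7 and C4, C9 carries its methyl group, C4 its two methyl groups, and C5 its hydrogen and the varied group.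

Every barrier below is an electronic energy in the gas phase; both members' barriers are counted from the separated molecules; which barrier is the lower is said only for gaps over 1.0 kcal/mol; no structure is optimised anew for either level: the geometries are those of B3LYP-D3(BJ)/def2-SVP.

The barriers at B3LYP-D3(BJ)/def2-SVP are 2.8 kcal/mol for the formyl member and 7.7 kcal/mol for the trifluoromethoxy member, a gap of 4.9 kcal/mol with the formyl member as the lower.

For the formyl member the barrier at B3LYP-D3(BJ)/def2-TZVP is 4.8 kcal/mol, for the trifluoromethoxy member it is 11.2 kcal/mol: the two lie 6.4 kcal/mol apart, and the formyl member has the lower barrier.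

The change from B3LYP-D3(BJ)/def2-SVP to B3LYP-D3(BJ)/def2-TZVP moves the formyl member's barrier by +2.0 kcal/mol and the trifluoromethoxy member's by +3.5 kcal/mol: the gap (the trifluoromethoxy member's barrier less the formyl member's) goes from +4.9 kcal/mol to +6.4 kcal/mol and so moves by 1.5 kcal/mol.

Across 522 counted pairs of 364 reactions in this class, a single barrier moves by a median of 2.7 kcal/mol, the gap of a pair by a median of 0.4 kcal/mol, signs left aside; eight of ten gaps keep within 0.8 kcal/mol; where the gap is called at B3LYP-D3(BJ)/def2-SVP, in 284 pairs, the order holds at B3LYP-D3(BJ)/def2-TZVP in 254, turns in none and is too close to call in 30; this pair is one of those counted.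

If a further pair of this class is in question, carry the gap over from B3LYP-D3(BJ)/def2-SVP to B3LYP-D3(BJ)/def2-TZVP unchanged and allow 0.8 kcal/mol, which covers eight cases of ten; against a gap's 0.4 kcal/mol, a barrier's own median move is 2.7 kcal/mol: twice as much or more; how true either level is lies outside these numbers.

For this pair the gap's move is 1.5 kcal/mol: beyond the 0.8 kcal/mol of eight in ten; the order of the two holds, with the formyl member the lower at B3LYP-D3(BJ)/def2-SVP as at B3LYP-D3(BJ)/def2-TZVP.

How often such an estimate holds was counted on some computed cases of the class; for further cases it may hold less often.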